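`C[C:1]#[N+:7][CH-:2]/[CH:9]=[C:3](/C1OCCO1)[CH3:6]`

On the left of the reaction, C1 carries a methyl group and is triply bonded to N7, which bears the positive formal charge. C2, the neighbour of N7, bears the negative one. C9 links C2 to C3. C3 carries a methyl group, with C6 as its carbon and H6 as one of its hydrogens. C3 also carries a ring. That ring has five members, two of them oxygen, and it stays as drawn on both sides.

The reaction as drawn is `C[C:1]#[N+:7][CH-:2]/[CH:9]=[C:3](/C1OCCO1)[CH3:6]>>C/[CH:1]=[N:7]/[CH:2]=[CH:9]\[C:3](C1OCCO1)=[CH2:6]`.

Reading across, H6-C1 forms and H6-C6 breaks. C6-C3 rises to a double bond, C9-C2 rises to a double bond, C1-N7 drops from a triple to a double bond, and C3-C9 drops to a single bond. On the right, C1 holds the former H6 and still carries its methyl group, the formal charges are gone, and C6 has become a methylene end.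

As drawn, from left to right, this step is a [1,6] shift of hydrogen from a methyl group, cis to the dipole on the far carbon of the vinyl group, to the nitrile carbon of a C-vinyl nitrile ylide, giving a 2-azatriene.

How high does the saddle point between these two structures stand? Before any figure can be trusted, a sceptic has to ask what it is counted from, which kind of energy it is, and which level produced it. Energies are given in electronic energy at ωB97M-V/def2-TZVP//B3LYP-D3(BJ)/def2-SVP in the gas phase and a barrier is counted from the reactant at its lowest located minimum, unless something else is named.

On that footing the calculation finds a 15.1 kcal/mol barrier at ωB97M-V/def2-TZVP//B3LYP-D3(BJ)/def2-SVP in the gas phase, in electronic energy, above the reactant at its lowest located minimum.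

What becomes of this figure when the geometries stay and only the energy is evaluated anew? One set of structures, the saddle point and the minima on both sides as optimised at B3LYP-D3(BJ)/def2-SVP, gives a barrier in electronic energy above the reactant at its lowest located minimum in the gas phase of 13.5 kcal/mol at B3LYP-D3(BJ)/def2-SVP, 16.7 kcal/mol at M06-2X/def2-TZVP, 13.9 kcal/mol at ωB97X-D/def2-SVP and 15.1 kcal/mol at ωB97M-V/def2-TZVP.

And what does each change come to, measured against the level that made the geometries? Going from B3LYP-D3(BJ)/def2-SVP to M06-2X/def2-TZVP//B3LYP-D3(BJ)/def2-SVP, in electronic energy in the gas phase, raises the barrier, counted from the reactant at its lowest located minimum, by 3.2 kcal/mol. Going from B3LYP-D3(BJ)/def2-SVP to ωB97X-D/def2-SVP//B3LYP-D3(BJ)/def2-SVP, in electronic energy in the gas phase, moves the barrier, counted from the reactant at its lowest located minimum, by 0.4 kcal/mol: the two values count as about the same.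

That leaves the question of where the step ends.

The path closes with a reaction energy of -16.3 kcal/mol at B3LYP-D3(BJ)/def2-SVP in the gas phase, in electronic energy, between the minima at the two ends of the path.

Beside it stands a reaction energy of -23.2 kcal/mol at ωB97M-V/def2-TZVP//B3LYP-D3(BJ)/def2-SVP in the gas phase, in electronic energy, between the minima at the two ends of the path.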